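Let us put on the board what the forecaster could see, and what not. It saw the two drawn structures, the list of bonds that change, and the method. The reactant is `N/[C:1]([CH:9]=[O:6])=[N:2]/[CH:3]=O`. The product is `N[c:1]1[cH:9][o:6][c:3](=O)[nH:2]1`. It saw no energy and no geometry.

We read the drawing ourselves. H3 sits on the formyl carbon C3, and C3 is bonded to N2. N2 is double-bonded to C1, which carries an amino group and the aldehyde carbon C9 with its oxygen O6. In the product O6 is bonded to C3, so a ring of five atoms is there, and the former H3 sits on N2. Between the two drawings C3-H3 breaks, N2-H3 forms, and O6-C3 forms. The reacting atoms at the saddle point form a ring of six.

Now the reasoning from the structures alone. The forecaster reasoned that a hydrogen shifting between two directly bonded atoms should be the costly part of the step. It pictured a tight three-centre arrangement in which the hydrogen would be bonded well to neither carbon nor nitrogen. It thought that the receiving orbital on N2 would be poorly aligned with the breaking bond. The forecaster judged that the amino group would make N2 somewhat more basic, and that this help would be limited. It reasoned that O6 would be a weak nucleophile kept near an electrophilic C3 by the chain, so the ring closure should add little cost. The forecaster concluded that the barrier should be high for a cyclisation, and that it would be softened by the accompanying ring bond and by the stabilisation of the product. For the geometry it expected the hydrogen to be shared about evenly between C3 and N2, with the distance to carbon expected to be slightly the longer one. With the hydrogen shared and the ring bond partly made, the transition state was expected to be central.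

We turn to the calculation, geometry before anything else. In the reactant the calculation gives C3-H3 measuring 1.11 Å in the reactant as the data set optimised it. The saddle point shows 1.29 Å for C3-H3 and 1.49 Å for N2-H3 and 1.56 Å for O6-C3 at the transition state. The guess that the hydrogen's distance to carbon would be slightly the longer one does not hold: its distance to nitrogen is the longer. In the product we find N2-H3 measuring 1.01 Å in the product as the data set optimised it and O6-C3 measuring 1.39 Å.

How far has each bond changed at the saddle point? A word on terms: by bond order is meant the Wiberg bond order in the IAO basis, by charge the IAO charge, at B3LYP-D3(BJ)/def2-SVP on the data set's geometries. On the bonds that form or break: C3-H3 stands at 50% of its change in bond order at the transition state, N2-H3 stands at 36% of its change in bond order, and O6-C3 stands at 70% of its change in bond order. On the ring bond against the breaking bond: at the transition state, O6-C3 is further along than C3-H3. On the two forming bonds: the bond order of N2-H3 at the transition state, 0.32, is smaller than that of O6-C3, 0.71. As an overall figure, on average the three forming and breaking bonds stand at 52% of their change in bond order at the transition state. The charges on the hydrogen are worth a line on the board: the calculation gives H3 with a charge of 0.09 e in the reactant as the data set optimised it, and it gives H3 with a charge of 0.20 e at the transition state.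

Now we need energies, and their convention: the level is B97-D3/def2-mSVP in the gas phase and the energies are given in electronic energy with zero-point energy, unless something else is named; a barrier is counted from the reactant as the data set optimised it. Bond orders, charges and any energy named at B3LYP-D3(BJ)/def2-SVP are ours, on the geometries of the data set of Grambow, Pattanaik and Green; the energies at B97-D3/def2-mSVP are that set's own; it checked that the motion of the imaginary mode fits the bonds that change, and it reports no path followed down from the saddle point. The data set lists this step in the opposite direction: the side told here as the reactant is the one that it lists as the product, and the barrier told here is counted from the data set's own energies of the saddle point and of that side. For the climb the calculation gives a 51.4 kcal/mol barrier in electronic energy with zero-point energy at B97-D3/def2-mSVP in the gas phase (above the reactant as the data set optimised it). Between the two sides it gives a reaction energy in electronic energy with zero-point energy at B97-D3/def2-mSVP in the gas phase (between the two sides as the data set optimised them) that comes to -10.3 kcal/mol. For the way back it gives a reverse barrier of 61.7 kcal/mol in electronic energy with zero-point energy at B97-D3/def2-mSVP in the gas phase (above the product as the data set optimised it).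

That leaves the verdicts, item by item. On the barrier: the blind forecast of 58.0 kcal/mol for the barrier in electronic energy with zero-point energy at B97-D3/def2-mSVP in the gas phase (above the reactant as the data set optimised it) lies 6.6 kcal/mol over the calculated value. On the breaking bond: the blind forecast of 1.38 Å for C3-H3 at the transition state is 0.09 Å longer than the calculated value and counts as a hit. On the bond to nitrogen: the forecast of 1.32 Å for N2-H3 is 0.17 Å shorter than the calculated value. On the look of the saddle point: the blind forecast that the transition state would be central holds: the transition state is central.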